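Trace the step `CCC(=O)[C:5]#[N+:9][N-:7]C.C[N:3]=[CH2:6]>>CCC(=O)[C:5]1=[N:9][N:7](C)[CH2:6][N:3]1C` along its path: where does its transition state lie, and do its new bonds change together or one after the other?

The bonds to be made are C5-N3 and N7-C6, and as drawn no two atoms that are bonded in the reactants come apart. In the first reactant, `CCC(=O)[C:5]#[N+:9][N-:7]C`, C5 carries the propanoyl group and is triply bonded to N9, which bears the positive formal charge; N9 is joined to N7, which bears the negative formal charge and a methyl group. In the second reactant, `[CH2:6]=[N:3]C`, N3 carries a methyl group and is doubly bonded to the methylene carbon C6. So C5 has to meet N3, and N7 has to meet C6. The other changes can be read from the drawing as well. C5-N9, a triple bond in the first reactant, drops to a double bond, and N3-C6 drops to a single bond. The product, `CCC(=O)[C:5]1=[N:9][N:7](C)[CH2:6][N:3]1C`, holds a ring of five atoms, C5, N9, N7, C6 and N3, with the propanoyl group still on C5, methyl groups on N7 and N3, and C5-N9 as the one double bond of the ring.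

As drawn, from left to right, this step is a 1,3-dipolar cycloaddition of a nitrile imine to an imine.

What the drawing leaves open is where the energy peaks and how the two new bonds divide their change along the path. Two conventions come first. Unless something else is named, an energy here is an electronic energy at B3LYP-D3(BJ)/def2-SVP in the gas phase and a barrier is counted from the complex of the two partners. Also, bond orders are Wiberg bond orders in the IAO basis.

Where does the transition state lie? In the calculation, the transition state comes at 18% of the stretch of the path in which the bonds change. The atoms to look at there are C5, N3, N7 and C6: at 18% of the stretch of the path in which the bonds change, the electronic energy at B3LYP-D3(BJ)/def2-SVP in the gas phase is 6.4 kcal/mol above the complex of the two partners, with C5-N3 at 2.12 Å (bond order 0.27), N7-C6 at 2.60 Å (0.11). The saddle point of this path carries a 6.4 kcal/mol barrier at B3LYP-D3(BJ)/def2-SVP in the gas phase, in electronic energy, above the complex of the two partners. Right beside it stands a 9.4 kcal/mol barrier at ωB97M-V/def2-TZVP//B3LYP-D3(BJ)/def2-SVP in the gas phase, in electronic energy, above the complex of the two partners.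

How far has the bond formation come at the transition state? At the transition state the two forming bonds stand, on average, at 18% of their change in bond order; under 40% counts as early and over 60% as late, so it is early; the per cent of the stretch measures something else, the place on the way.

Do C5-N3 and N7-C6 change together or one after the other? Along the path N7-C6 lags behind C5-N3. C5-N3 has made half of its change by 30% of the stretch of the path in which the bonds change, and N7-C6 has made half of its change by 71% of that stretch. The path runs in two stages through a single transition state, with no minimum between them.

Now look at N7-C6 and C5-N3 once more: at 75% of the stretch of the path in which the bonds change, the electronic energy at B3LYP-D3(BJ)/def2-SVP in the gas phase is 20.3 kcal/mol below the complex of the two partners, with C5-N3 at 1.44 Å (bond order 0.98), N7-C6 at 1.97 Å (0.57). The path goes on beyond the point at 75% of that stretch: the energy there is still 28.0 kcal/mol above the minimum at the product end of the path. For the whole step the calculation gives a reaction energy of -48.3 kcal/mol at B3LYP-D3(BJ)/def2-SVP in the gas phase, in electronic energy, between the minima at the two ends of the path.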